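Bonds to make and break in `[H]/N=C(C)/[N+:7](C)=[C-:6]/[H].[CH4:2]>>[H]/N=C(\C)[N:7](C)[CH2:6][CH3:2]`: C6-H2 forms, C6-C2 forms, C2-H2 breaks. In this step a carbon-carbon bond forms, a carbon-hydrogen bond forms, a carbon-hydrogen bond breaks and a carbon-nitrogen double bond becomes a single bond; the steps of its class, steps that start from two molecules, taken from a public data set and computed anew, all share this pattern of bonds between the same elements. For the class it counts which bonds change and which of them share an atom, nothing else in the molecules; no member has more than 10 non-hydrogen atoms.

Notes to self, partner by partner. One partner is methane: C2 is its carbon and H2 is one of its four hydrogens, so C2 carries three further hydrogens and no other heavy atom. The other partner is neutral overall but drawn with two formal charges. C6 has the formal negative charge and one hydrogen, and it is double-bonded to N7, which has the formal positive charge. N7 carries two further groups: a methyl group and an imine carbon. That imine carbon bears its own methyl group and a double bond to a nitrogen with one hydrogen. C6 has two neighbours in this drawing, and it is the atom that receives both ends of the methane bond, C2 and H2 alike. C6-N7 drops to a single bond, and both formal charges are gone from the drawing. At the saddle point, three of the four named atoms form a ring and the fourth lies outside it. New in the product is an ethyl group on N7: C6 bears two hydrogens and C2 is the methyl end.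

Measured from the separated molecules, the two barriers share one level, B3LYP-D3(BJ)/def2-SVP, which also gave geometries and harmonic frequencies; each gas counts as ideal, 1 atm, 298.15 K; in this class two molecules meet at the saddle point. Three terms lead from the electronic barrier to the free energy of activation: zero-point energy, thermal enthalpy, and minus the temperature times the entropy, each as a change. This step has an electronic barrier of 19.3 kcal/mol; in free energy it stands at 27.1 kcal/mol: a correction of +7.8 kcal/mol. By itself the entropy term is +8.8 kcal/mol: two molecules that moved freely are one unit at the saddle point, and that motion is now vibration. Over 38 counted steps of the class: a median correction of +9.3 kcal/mol, +7.8 kcal/mol to +10.6 kcal/mol for four in five; this step's correction lies at the lower end of that range. Adding 9.3 kcal/mol to the electronic barrier of each of these steps gave the one in free energy to within 1.5 kcal/mol in at least four cases in five: the margin to keep. On this step the rule predicts 28.6 kcal/mol, the calculation finds 27.1 kcal/mol, 1.5 kcal/mol away, inside the margin. With the geometries unchanged, a better level, ωB97M-V/def2-TZVP, gives this step an electronic barrier of 27.5 kcal/mol.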